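Frontier orbitals open the walk through `C[O:9][C:4]Cc1ccncc1.CC[SiH3:5]>>CC[SiH2:5][C@H:4](Cc1ccncc1)[O:9]C`: partner A is `C[O:9][C:4]Cc1ccncc1`, which bears C4 and O9, and partner B is `CC[SiH3:5]`, which bears H5 and Si5. The calculation places the HOMO of partner A at -5.6 eV at B3LYP-D3(BJ)/def2-SVP and the LUMO of partner A at -1.3 eV at B3LYP-D3(BJ)/def2-SVP. The second molecule has the HOMO of partner B at -8.3 eV at B3LYP-D3(BJ)/def2-SVP and the LUMO of partner B at 1.0 eV at B3LYP-D3(BJ)/def2-SVP.

Which pairing of a filled orbital with an empty one lies closer? The gap from the HOMO of partner A to the LUMO of partner B at B3LYP-D3(BJ)/def2-SVP, 6.6 eV, is smaller than the gap from the HOMO of partner B to the LUMO of partner A at B3LYP-D3(BJ)/def2-SVP, 7.0 eV.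

The step drawn here, read from left to right, is an insertion of a singlet carbene into the Si-H bond of a hydrosilane.

What do the structures demand? C4 is bonded to O9 and to a methylene carbon, and to nothing else. That methylene carries a six-membered ring with one nitrogen. Si5 carries an ethyl group and three hydrogens, H5 among them. Two bonds must form, C4-Si5 and C4-H5, and one must break, Si5-H5. Do the two new bonds to C4 grow at one pace, and how much has Si5-H5 stretched while they do?

Start with the lengths. The optimised saddle point has lengths of 2.33 Å for C4-Si5 and 2.05 Å for C4-H5 and 1.53 Å for Si5-H5 at the transition state. The path begins from an Si5-H5 distance of 1.50 Å at the reactant end of the path, and its other end holds a C4-Si5 distance of 1.92 Å at the product end of the path and a C4-H5 distance of 1.11 Å.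

How far has each bond come? Here, by bond order is meant the Wiberg bond order in the IAO basis, by charge the IAO charge, at B3LYP-D3(BJ)/def2-SVP. On that scale, C4-Si5 stands at 38% of its change in bond order at the transition state. Likewise, C4-H5 stands at 16% of its change in bond order, and Si5-H5 stands at 19% of its change in bond order. C4-Si5 is further along than C4-H5 at the transition state, while Si5-H5 and C4-H5 are about equally far along at the transition state.

Where on the path does this point lie? The three forming and breaking bonds have made 24% of their change in bond order on average at the transition state, and the saddle point is early.

What of the link from C4 to O9, drawn single on both sides? The saddle point holds O9-C4 with a bond order of 1.39 at the transition state.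

Which partner gives electrons as the two molecules meet? Partner A has given up 0.05 e of charge at the transition state, and partner B has taken up 0.05 e of charge at the transition state.

Which atoms move as the path crosses the saddle point? The structure has a single imaginary frequency of 158i cm-1. In that motion, of the stretching of the three forming and breaking bonds in the imaginary mode, C4-Si5 makes up 52%. The next share belongs to the new bond to hydrogen: of the stretching of the three forming and breaking bonds in the imaginary mode, C4-H5 makes up 46%.

Energies enter at this point, and unless the sentence names something else, read every energy as free energy (harmonic, 1 M) at ωB97M-V/def2-TZVP on geometries from B3LYP-D3(BJ)/def2-SVP in the gas phase and every barrier as measured from the separated molecules.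

What does it cost, in electronic energy, to bend each partner into shape? The electronic distortion energy of partner A at B3LYP-D3(BJ)/def2-SVP in the gas phase, 1.7 kcal/mol, is smaller than that of partner B, 6.6 kcal/mol. Set against this cost is an electronic interaction energy of -12.6 kcal/mol between the two distorted partners at the transition state at B3LYP-D3(BJ)/def2-SVP in the gas phase.

How high is the barrier? The calculation gives a 10.6 kcal/mol barrier in free energy (harmonic, 1 M) above the separated molecules at ωB97M-V/def2-TZVP//B3LYP-D3(BJ)/def2-SVP in the gas phase.

Where does the step end? Its balance comes out as a -56.9 kcal/mol reaction energy in free energy (harmonic, 1 M) between the separate, relaxed molecules of the two sides at ωB97M-V/def2-TZVP//B3LYP-D3(BJ)/def2-SVP in the gas phase.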